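A: How high is the barrier to turning about the moving bond in this urea?

B: Start with the drawing. `CCCCC[CH2:1][N:7]([C:2](=[O:4])[N:5]1[CH2:3]Cc2c1ccc(S(Nc1ccccc1)(=O)=O)c2)[CH3:6]`

A: Which bond turns?

B: C2-N7, which joins the carbonyl carbon to the open-chain nitrogen. N7 carries methyl C6 and the hexyl chain through C1. The other nitrogen, N5, sits in a ring fused to a benzene ring, and that benzene ring carries a sulfonamide para to N5.

A: What kind of motion is that?

B: The motion is a rotation around the carbon-nitrogen bond in a urea.

A: Where do the numbers come from?

B: The source of both energies and geometries is OrbMol v2, which is a neural network potential.

A: And what was forecast before anyone saw them?

B: The forecaster, given only the drawing and the motion, reasoned that both nitrogens competed to donate into the same carbonyl, which left each bond with less double-bond character than an amide and a lower barrier. N5 looked like a poor competitor, its lone pair leaking into a benzene ring with a withdrawing sulfonamide para to it, and that left N7 as the main donor, with a barrier somewhat above that of a simple urea bearing only alkyl groups. Against this, the forecaster saw a fully substituted urea in which the group on N7 facing away from O4 crowded the aromatic ortho hydrogen or methylene C3, so the start was already twisted and strained, and rotation relieved part of that clash. At the saddle point the forecaster pictured N7 pyramidalising with its lone pair roughly in the carbonyl plane, while N5 tightened its bond to C2 and recovered part of the lost resonance. Methyl and methylene looked alike in size, so start and end were judged about equal in energy, and the chain was given little role. From all this the forecaster settled on a figure for the barrier and on an axis stretched toward a single bond.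

A: What did the calculation find?

B: Gas-phase electronic energy is meant, measured from the starting minimum. The rotation crosses a saddle point 9.9 kcal/mol above the start. The path was followed from one initial conformer.

A: How did the forecast figure fare?

B: The guess for the barrier, 10.0 kcal/mol, came out 0.1 kcal/mol too high.

A: How do the two ends compare?

B: End minus start comes to 0.3 kcal/mol, and the two count as level. In the first minimum C6 stands on the side of O4, and in the second minimum C1 does.

A: What does the axis do?

B: C2-N7 moves from 1.38 Å in the first minimum to 1.42 Å in the transition state and to 1.36 Å in the second minimum. The guess for the axis at the saddle point, 1.45 Å, lay 0.03 Å too long. C2-O4 keeps the value 1.22 Å from start to end.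

A: And the bond to the ring nitrogen?

B: C2-N5 is 1.40 Å in the first minimum, 1.37 Å at the saddle and 1.40 Å in the second minimum. The departure from flat about C2-N5 reads about 0° in the transition structure, against about 15° in the first minimum and about 15° in the second minimum.

A: What happens at N7 and its substituents?

B: At the transition state the angle sum at N7 comes to about 340°; it is 350° in the first minimum and 356° in the second minimum. The torsion O4-C2-N7-C1 moves from about 140° through 63° at the transition state to about 5°. The dihedral angle O4-C2-N7-C6 reads -67° in the transition state, against about -5° in the first minimum and about -150° in the second minimum. At the saddle point C6 and C1 straddle the carbonyl plane and lean toward O4.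

A: What stands behind these figures?

B: The potential aims to copy ωB97M-V/def2-TZVPD.

A: What was left unexplored?

B: Just one of the two ways over the top was calculated.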